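In `N#CC[C@@H:4]([CH3:5])[O:6][CH:1]=[O:8]>>N#CC[CH:4]=[CH2:5].[O:6]=[CH:1][OH:8]` the carbon C4 on the left holds the ester oxygen O6, the methyl carbon C5, one hydrogen, and a methylene that carries the cyano group. The step drawn here, read from left to right, is an ester pyrolysis (syn elimination of an acid from a carboxylic or carbonic ester).

The starting molecule is an ester of formic acid. Its alcohol part is a short chain with C5 as the methyl end and the cyano group at the far end. C4 bears four different groups, and it is a stereocentre as drawn. The cyano group stands one carbon away from C4, with the methylene between them. That methylene keeps both its hydrogens, and no bond of the cyano group changes in this step. C5 bears three hydrogens, and H5 is the one of them that takes part. In the acid part, O6 links C4 to C1. C1 bears its own hydrogen and a double bond to O8, and that hydrogen stays on C1 throughout.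

On the methyl side, the H5-C5 bond breaks and the H5-O8 bond forms. On the ester side, the C4-O6 bond breaks. The C5-C4 bond rises to a double bond. The O6-C1 bond rises to a double bond, and the C1-O8 bond drops to a single bond. At the saddle point the reacting atoms H5, O8, C1, O6, C4 and C5 form a ring of six atoms.

The products are a terminal alkene that still holds the cyano group, and formic acid. C4 is no longer a stereocentre. In the acid, O6 is now the carbonyl oxygen and O8 bears the former H5.

In this class one molecule passes through the saddle point; level, geometries and harmonic frequencies: B3LYP-D3(BJ)/def2-SVP, gas phase; both barriers count from the reactant at its lowest located minimum. The energy that vibrations keep at absolute zero, the zero-point energy, differs between starting point and saddle point: that difference is added. This reaction's barrier: 48.8 kcal/mol in electronic energy, 44.2 kcal/mol with zero-point energy; the correction is -4.6 kcal/mol. 208 reactions of the class are counted: their median correction is -4.7 kcal/mol, and four of five run from -5.1 kcal/mol to -4.2 kcal/mol. Among these reactions a correction of -4.7 kcal/mol brought the electronic barrier to the one with zero-point energy, within a margin of 0.5 kcal/mol, in at least four cases in five. What the median correction gives here, 44.1 kcal/mol, misses the computed 44.2 kcal/mol by 0.1 kcal/mol: inside the margin.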